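`Fc1ccc([N:5]=[N+:2]=[N-:6])cc1.C[C:7]1=[CH:8]C1>>C[C@@:7]12C[C@@H:8]1[N:5](c1ccc(F)cc1)[N:2]=[N:6]2`

`CC[N:5]=[N+:2]=[N-:6].C[C:7]1=[CH:8]C1>>CC[N:5]1[N:2]=[N:6][C@:7]2(C)C[C@H:8]12`

Read from left to right, both reactions drawn here are of one class: each is a 1,3-dipolar cycloaddition of an azide to an alkene.

Both the 4-fluorophenyl member and the ethyl member share one alkene, `C[C:7]1=[CH:8]C1`, a methylcyclopropene: a three-membered carbon ring whose double bond joins C7, which carries a methyl group, to C8, which carries a hydrogen. Both share the azide chain N5, N2, N6, with a formal positive charge on the central N2 and a formal negative charge on the terminal N6. Two bonds form: N5-C8 and N6-C7. None breaks as drawn. C8-C7 drops to a single bond, and so does N5-N2, while N2 and N6 are drawn doubly bonded on both sides of the arrow. The one group that is changed sits directly on N5, an atom that gains a bond. In the 4-fluorophenyl member, N5 is bonded to a benzene ring with fluorine in the para position. In the ethyl member, N5 is bonded to the methylene carbon of an ethyl group. Each product is bicyclic: a five-membered ring of N5, N2, N6, C7 and C8 shares the C7-C8 bond with the three-membered carbon ring, and the varied group stays on N5.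

At 1.0 kcal/mol or less a gap counts as too close to call; for either member a barrier is the height above the separated molecules; all barriers here are electronic energies in the gas phase; the energies at both levels rest on the geometries optimised at B3LYP-D3(BJ)/def2-SVP. The 4-fluorophenyl member comes to a barrier of 9.9 kcal/mol at B3LYP-D3(BJ)/def2-SVP, the ethyl member to one of 10.5 kcal/mol: 0.6 kcal/mol apart, and so too close to call. The barriers at B3LYP-D3(BJ)/def2-TZVP are 12.9 kcal/mol for the 4-fluorophenyl member and 14.0 kcal/mol for the ethyl member; between the two lies a gap of 1.1 kcal/mol, the 4-fluorophenyl member being the lower. Set against B3LYP-D3(BJ)/def2-SVP, B3LYP-D3(BJ)/def2-TZVP moves the 4-fluorophenyl member's barrier by +3.0 kcal/mol and the ethyl member's by +3.5 kcal/mol; the ethyl member's barrier less the 4-fluorophenyl member's makes a gap of +0.6 kcal/mol before the change and of +1.1 kcal/mol after, a move of 0.5 kcal/mol. Over 490 counted pairs, made of 505 reactions of this class, by size, the median move is 4.1 kcal/mol for a barrier and 0.5 kcal/mol for a gap, and eight gaps of ten move by 1.0 kcal/mol or less; where the gap is called at B3LYP-D3(BJ)/def2-SVP, in 278 pairs, the order holds at B3LYP-D3(BJ)/def2-TZVP in 234, turns in none and is too close to call in 44; the count takes in this pair too. For a further pair of this class, carry the gap over from B3LYP-D3(BJ)/def2-SVP to B3LYP-D3(BJ)/def2-TZVP unchanged and allow 1.0 kcal/mol, which covers eight cases of ten; a barrier by itself moves by 4.1 kcal/mol in the median, at least twice as far as a gap (0.5 kcal/mol); these numbers are on the change of level alone, not on how true either level is. With 0.5 kcal/mol, the move of this pair's gap lies within the allowance of 1.0 kcal/mol; too close to call at B3LYP-D3(BJ)/def2-SVP, the pair's order is called at B3LYP-D3(BJ)/def2-TZVP: the 4-fluorophenyl member has the lower barrier.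

How often such an estimate holds was counted on some computed cases of the class; for further cases it may hold less often.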